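In `[O:8]=[C:1]=[CH:7][C:6](=[O:9])F`, C6 carries a fluorine and a double bond to O9, and the CH carbon C7 links it to C1, which bears a double bond to O8. In `[O:5]=[C:10]1CCC1`, the carbonyl carbon C10 stands in a four-membered ring and bears O5. The step as drawn is `F[C:6]([CH:7]=[C:1]=[O:8])=[O:9].C1C[C:10](=[O:5])C1>>F[C:6]1=[CH:7][C:1](=[O:8])[O:5][C:10]2(CCC2)[O:9]1`. The step drawn here, read from left to right, is a [4+2] cycloaddition of an alpha-oxoketene with a carbonyl compound to a 1,3-dioxin-4-one. Two bonds form, O9-C10 and C1-O5, so a six-membered ring closes, and C10 becomes a spiro centre shared with the four-membered ring. C6-C7 rises to a double bond. O9-C6, C7-C1 and C10-O5 each drop to a single bond.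

From the structures alone, O5 would be expected to attack the electrophilic C1. The forecaster reasoned that the fluorine on C6 would weaken O9 as a donor and make C1 a stronger electrophile. The forecaster judged that these two effects would largely offset. Turning the trigonal C10 of the four-membered ring into a tetrahedral spiro carbon should release energy. Loss of the cumulated ketene unit should also stabilise the product side. The forecaster concluded that the step would have a barrier to cross and a clearly negative reaction energy.

How high is the saddle point? Unless something else is named, an energy here is an electronic energy at ωB97M-V/def2-TZVP on geometries from B3LYP-D3(BJ)/def2-SVP in the gas phase, and a barrier is counted from the separated molecules. The calculation gives a 3.0 kcal/mol barrier in electronic energy above the separated molecules at ωB97M-V/def2-TZVP//B3LYP-D3(BJ)/def2-SVP in the gas phase. The blind forecast of 17.0 kcal/mol for the barrier in electronic energy above the separated molecules at ωB97M-V/def2-TZVP//B3LYP-D3(BJ)/def2-SVP in the gas phase came out 14.0 kcal/mol too high.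

Zero-point energy is the vibrational energy that a molecule keeps even in its lowest vibrational state. With this term included, the step has a 5.4 kcal/mol barrier in electronic energy with zero-point energy above the separated molecules at ωB97M-V/def2-TZVP//B3LYP-D3(BJ)/def2-SVP in the gas phase. Enthalpy comes next, as a 4.3 kcal/mol barrier in enthalpy above the separated molecules at ωB97M-V/def2-TZVP//B3LYP-D3(BJ)/def2-SVP in the gas phase. The harmonic treatment then yields a 19.4 kcal/mol barrier in free energy (harmonic, 1 atm) above the separated molecules at ωB97M-V/def2-TZVP//B3LYP-D3(BJ)/def2-SVP in the gas phase. Treating the low modes after Grimme yields a 19.0 kcal/mol barrier in free energy (low modes after Grimme, 1 atm) above the separated molecules at ωB97M-V/def2-TZVP//B3LYP-D3(BJ)/def2-SVP in the gas phase. A change of standard state brings a 17.5 kcal/mol barrier in free energy (harmonic, 1 M) above the separated molecules at ωB97M-V/def2-TZVP//B3LYP-D3(BJ)/def2-SVP in the gas phase. The same change with the Grimme treatment brings a 17.1 kcal/mol barrier in free energy (low modes after Grimme, 1 M) above the separated molecules at ωB97M-V/def2-TZVP//B3LYP-D3(BJ)/def2-SVP in the gas phase.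

The step leads to `O=C1C=C(F)OC2(CCC2)O1`. The path has a reaction energy of -10.1 kcal/mol in electronic energy between the minima at the two ends of the path at ωB97M-V/def2-TZVP//B3LYP-D3(BJ)/def2-SVP in the gas phase. It also has a reaction energy of -9.3 kcal/mol in electronic energy between the minima at the two ends of the path at B3LYP-D3(BJ)/def2-SVP in the gas phase. The step has a reaction energy of -16.6 kcal/mol in electronic energy between the separate, relaxed molecules of the two sides at ωB97M-V/def2-TZVP//B3LYP-D3(BJ)/def2-SVP in the gas phase. The blind forecast of -24.0 kcal/mol for the reaction energy in electronic energy between the separate, relaxed molecules of the two sides at ωB97M-V/def2-TZVP//B3LYP-D3(BJ)/def2-SVP in the gas phase came out 7.4 kcal/mol too low.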